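Note to self, start with what sits where. The starting ketone, `C[C@@H:4]1[CH:9]=[C:3](C(F)(F)F)[CH2:1][C:2]1=[O:5]`, carries a methyl group and one hydrogen on C4, one hydrogen on C9, a trifluoromethyl group on C3, two hydrogens on C1, and O5 doubly bonded to C2. The drawn molecule has a five-membered ring. Going round it: C2, C4, C9, C3, C1, back to C2. C4 is the one stereocentre. C2 is the carbonyl carbon, flanked by C4 on one side and C1 on the other. The methyl group therefore stands directly next to C2, on C4. The trifluoromethyl group stands one atom further out, on C3, which is bonded to C1 and C9.

The whole step as drawn: `C[C@@H:4]1[CH:9]=[C:3](C(F)(F)F)[CH2:1][C:2]1=[O:5]>>C/[CH:4]=[CH:9]\[C:3](C(F)(F)F)=[CH2:1].[C-:2]#[O+:5]`.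

As drawn, from left to right, this step is a cheletropic loss of carbon monoxide from a cyclic ketone to a diene.

Now the bookkeeping. C4-C2 breaks and C1-C2 breaks, and both of these bonds belong to the same carbon. C2 leaves with O5 as carbon monoxide, `[C-:2]#[O+:5]`, drawn with a triple bond, a formal negative charge on C2 and a formal positive charge on O5. Two bonds break at that one carbon, and no bond forms between atoms that were apart. The two bonds that break end on different partners: C4 bears the methyl group and a hydrogen, C1 bears two hydrogens.

What stays behind is the open diene `[CH2:1]=[C:3](/[CH:9]=[CH:4]\C)C(F)(F)F`, built on the chain C4, C9, C3, C1. C4-C9 rises to a double bond. C3-C1 rises to a double bond. C9-C3 drops to a single bond. The ring is gone, and so is the stereocentre: C4 is now a double-bond carbon with its methyl group and its hydrogen, and the double bond between C4 and C9 is drawn cis. C1 ends as a methylene end, and C3, an inner carbon of the diene, still bears the trifluoromethyl group. Every hydrogen stays on its carbon, and neither the methyl group nor the trifluoromethyl group loses a bond. Atom count for checking: seven carbons in the ketone, six in the diene, one in carbon monoxide.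

At B3LYP-D3(BJ)/def2-SVP in the gas phase: electronic energies, counted from the minimum at the reactant end of the path; a bond's progress is the share made of its change in Wiberg bond order between the path's two ends.

56.6 kcal/mol is the barrier, +28.5 kcal/mol the reaction energy.

The saddle point has C4-C2 at 2.14 Å (bond order 0.38) and C1-C2 at 2.16 Å (bond order 0.38).

60%: so far, on the mean, the two breaking bonds have come at the saddle point; over 333 steps of the class, computed alike, the median is 58%, and the middle eight tenths run from 56% to 60%: this step lies at the upper edge of that span.

Of these steps the half with a reaction energy of +28.4 kcal/mol or under has its saddle points at a median of 57%, the other half at 58%: in this class the two halves do not part clearly; this step is of the more uphill half.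

The 87 classes computed alike, cut in three by their median reaction energies: in the most downhill third (-107.9 kcal/mol to -31.5 kcal/mol) the classes' saddle points lie at a median of 27%, in the middle third at 39%, in the third at the uphill end (-9.5 kcal/mol to +39.7 kcal/mol) at 51%; this step's class, at +28.4 kcal/mol, is of the last third; for related steps textbooks know this direction, the more downhill the earlier the saddle point, as the Hammond postulate.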